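`C[CH2:3][C@@H:6]1[CH-:5][N@+:1]1(C)[CH:9]=O`

Two bonds have to be broken and one made: C3-C6 breaks, N1-C9 breaks, and C3-C9 forms. The reactant `C[CH2:3][C@@H:6]1[CH-:5][N@+:1]1(C)[CH:9]=O` is a three-membered ring of N1, C5 and C6. N1 bears a formal positive charge, a methyl group and the formyl carbon C9; C5 bears the formal negative charge; C6 carries the ethyl group through its methylene carbon C3. In the step `C[CH2:3][C@@H:6]1[CH-:5][N@+:1]1(C)[CH:9]=O>>C[CH2:3][CH:9]=O.C[N:1]1[CH:5]=[CH:6]1` the ethyl group leaves C6 and the formyl group leaves N1, and the two fragments join at C3-C9 to give the aldehyde `C[CH2:3][CH:9]=O`. What remains of the ring is `C[N:1]1[CH:5]=[CH:6]1`, in which both formal charges are gone and C5-C6 rises to a double bond. At the saddle point the reacting atoms form a ring of four atoms, made up of N1, C6, C3 and C9. The saddle point and the minima on both sides of it were optimised at B3LYP-D3(BJ)/def2-SVP; each of the other levels enters as a single point on those structures.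

How high is the barrier of this exchange, and by how much does the number move when the level is changed? A convention comes before any energy: unless something else is named, an energy here is an electronic energy at B3LYP-D3(BJ)/def2-SVP in the gas phase, and a barrier is counted from the minimum at the reactant end of the path. The step away from the geometry's own level that keeps the basis set is the removal of the dispersion term: at B3LYP-D3(BJ)/def2-SVP, in electronic energy, the D3(BJ) dispersion term moves the barrier, counted from the minimum at the reactant end of the path, by 0.8 kcal/mol, which counts as about the same. Next come the two levels with the triple-zeta basis set. According to the calculation, set against B3LYP-D3(BJ)/def2-SVP, M06-2X/def2-TZVP//B3LYP-D3(BJ)/def2-SVP raises the barrier, counted from the minimum at the reactant end of the path, by 3.9 kcal/mol, both in electronic energy in the gas phase. For the last level the calculation gives that, set against B3LYP-D3(BJ)/def2-SVP, ωB97M-V/def2-TZVP//B3LYP-D3(BJ)/def2-SVP raises the barrier, counted from the minimum at the reactant end of the path, by 6.5 kcal/mol, both in electronic energy in the gas phase.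

With the shifts in hand, what are the barriers themselves? The calculation gives the values in the same order of levels: keeping the structures of the saddle point and of the minima on both sides as B3LYP-D3(BJ)/def2-SVP gave them, the barrier in electronic energy above the minimum at the reactant end of the path in the gas phase is 57.3 kcal/mol at B3LYP-D3(BJ)/def2-SVP, 58.1 kcal/mol at B3LYP/def2-SVP, 61.3 kcal/mol at M06-2X/def2-TZVP and 63.8 kcal/mol at ωB97M-V/def2-TZVP.

What does the step cost or return between its two end points? At the geometry's own level the calculation gives a reaction energy in electronic energy between the minima at the two ends of the path at B3LYP-D3(BJ)/def2-SVP in the gas phase that comes to 17.6 kcal/mol. Leaving the dispersion term out, it gives a reaction energy in electronic energy between the minima at the two ends of the path at B3LYP/def2-SVP//B3LYP-D3(BJ)/def2-SVP in the gas phase that comes to 15.4 kcal/mol. Then comes a reaction energy in electronic energy between the minima at the two ends of the path at M06-2X/def2-TZVP//B3LYP-D3(BJ)/def2-SVP in the gas phase that comes to 16.2 kcal/mol. The series closes with a reaction energy in electronic energy between the minima at the two ends of the path at ωB97M-V/def2-TZVP//B3LYP-D3(BJ)/def2-SVP in the gas phase that comes to 17.1 kcal/mol.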